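Notes to self, one step to keep straight: `COC(=O)[c:1]1nc[cH:8][n:2][n:9]1.C[C:4]#[CH:3]>>COC(=O)[c:1]1nc[cH:8][c:4](C)[cH:3]1.[N:2]#[N:9]`. C1 carries the ester group and sits in the ring between N9 and an unlabelled ring nitrogen. C8 carries a hydrogen and is bonded to N2, and N2 is bonded to N9. In the alkyne, C4 carries the methyl group and C3 carries a hydrogen. Two bonds form, C1-C3 and C8-C4, and two break, C1-N9 and N2-C8. N2 and N9 leave as dinitrogen, while C3 and C4 end up in the new ring.

The step drawn here, read from left to right, is a Diels-Alder reaction of a triazine or pyridazine with an alkyne in which dinitrogen leaves in the same kinetic step. From the saddle point the path followed at this level leads down to the aromatic ring and dinitrogen and passes the bicyclic adduct's geometry without stopping at a minimum.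

How high is the saddle point on the way there? And which number do I quote once the kind of energy and the starting point are open?

Convention for these notes: unless the sentence names something else, read every energy as electronic energy at ωB97M-V/def2-TZVP on geometries from B3LYP-D3(BJ)/def2-SVP in the gas phase and every barrier as measured from the separated molecules. On that footing, the step has a barrier that comes to 21.8 kcal/mol in electronic energy above the separated molecules at ωB97M-V/def2-TZVP//B3LYP-D3(BJ)/def2-SVP in the gas phase.

Now go through the kinds of energy. Zero-point energy comes next, and the step has a barrier that comes to 22.8 kcal/mol in electronic energy with zero-point energy above the separated molecules at ωB97M-V/def2-TZVP//B3LYP-D3(BJ)/def2-SVP in the gas phase. Enthalpy is the next kind along, with a barrier that comes to 22.0 kcal/mol in enthalpy above the separated molecules at ωB97M-V/def2-TZVP//B3LYP-D3(BJ)/def2-SVP in the gas phase. As a shift, at B3LYP-D3(BJ)/def2-SVP in the gas phase, enthalpy in place of electronic energy moves the barrier, counted from the separated molecules, by 0.2 kcal/mol: the two values count as about the same.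

The activation quantity that enters the rate constant is the gap between the saddle point and its starting state once the thermal and entropy terms are counted in at a given temperature and pressure.

For this step, the calculation puts it at a barrier that comes to 34.7 kcal/mol in free energy (harmonic, 1 atm) above the separated molecules at ωB97M-V/def2-TZVP//B3LYP-D3(BJ)/def2-SVP in the gas phase. As a shift, at B3LYP-D3(BJ)/def2-SVP in the gas phase, free energy (harmonic, 1 atm) in place of electronic energy raises the barrier, counted from the separated molecules, by 12.9 kcal/mol. The treatment of the low modes comes next, with a barrier that comes to 34.9 kcal/mol in free energy (low modes after Grimme, 1 atm) above the separated molecules at ωB97M-V/def2-TZVP//B3LYP-D3(BJ)/def2-SVP in the gas phase. The standard state is the last switch, and the harmonic treatment then has a barrier that comes to 32.8 kcal/mol in free energy (harmonic, 1 M) above the separated molecules at ωB97M-V/def2-TZVP//B3LYP-D3(BJ)/def2-SVP in the gas phase. The other treatment of the low modes has a barrier that comes to 33.0 kcal/mol in free energy (low modes after Grimme, 1 M) above the separated molecules at ωB97M-V/def2-TZVP//B3LYP-D3(BJ)/def2-SVP in the gas phase.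

From where is all this counted? Two partners offer two zeros. The second zero gives a barrier that comes to 25.9 kcal/mol in electronic energy above the complex of the two partners at ωB97M-V/def2-TZVP//B3LYP-D3(BJ)/def2-SVP in the gas phase. Its free energy counterpart is a barrier that comes to 29.3 kcal/mol in free energy (harmonic, 1 atm) above the complex of the two partners at ωB97M-V/def2-TZVP//B3LYP-D3(BJ)/def2-SVP in the gas phase.

How far apart do the two zeros lie? Counted from the complex of the two partners the barrier in electronic energy at B3LYP-D3(BJ)/def2-SVP in the gas phase is 5.6 kcal/mol higher than counted from the separated molecules. One caution: in a basis of this size each partner borrows the other's basis functions once the two are close, which lowers the complex and the transition state by a few kcal/mol against the separated molecules (basis-set superposition).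

Last question: where does the step lead?

The step ends with a -103.5 kcal/mol reaction energy in electronic energy between the minima at the two ends of the path at ωB97M-V/def2-TZVP//B3LYP-D3(BJ)/def2-SVP in the gas phase.

The smaller basis gives a -100.8 kcal/mol reaction energy in electronic energy between the minima at the two ends of the path at B3LYP-D3(BJ)/def2-SVP in the gas phase.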